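In `C[S@@:9](=[O:4])[C:2](C)(Cc1cccnc1)[CH3:7]` the sulfur S9 carries a methyl group and the oxygen O4, and its third partner is C2. Besides S9, C2 carries a methyl group, a methylene group that leads to a pyridine ring, and the methyl carbon C7, one of whose hydrogens is H7. One ring carbon stands between the point of attachment and the ring nitrogen. S9 is drawn as a stereocentre. The right side of the reaction holds `C[S:9][OH:4]` and `C[C:2](Cc1cccnc1)=[CH2:7]`. As drawn, from left to right, this step is a sulfoxide syn elimination. H7 passes from C7 to O4: H7-C7 breaks and H7-O4 forms. In the same step C2-S9 breaks, and C7-C2 rises to a double bond. The sulfur product has S9 bound to its methyl group and to O4, with the sulfur-oxygen bond drawn single, and O4 bears the former H7. S9 is no stereocentre there. In the alkene, C7 is a methylene end, and C2 bears the methyl group and the methylene group with the pyridine ring. No structure was relaxed in a solvent model: each such model acts on the gas-phase geometries as they are; the zero of every barrier is the reactant at its lowest located minimum; every barrier here is an electronic energy at B3LYP-D3(BJ)/def2-SVP. In a conductor-like polarizable continuum model of acetonitrile this step's barrier is 26.2 kcal/mol; in the SMD (solvation model based on density) continuum model of acetonitrile it is 25.2 kcal/mol: the change of model shifts the barrier by -1.0 kcal/mol. Among the steps counted for the class, 117 in all, the median shift of the barrier is -0.7 kcal/mol; eight of ten lie between -1.0 kcal/mol and -0.4 kcal/mol; this step, itself not counted, lies at the lower edge of that span. Turning to a further step of this class, the class's rule gives that step's barrier in the SMD model of acetonitrile as the one in the conductor-like model of acetonitrile less 0.7 kcal/mol, plus or minus 0.3 kcal/mol, the span's greatest distance from the median; the margin is on the shift alone, not on how true either model is. On the present step 26.2 kcal/mol less 0.7 kcal/mol comes out at 25.5 kcal/mol, beside 25.2 kcal/mol computed in the SMD model of acetonitrile, and that leaves 0.3 kcal/mol, inside the margin; without the 0.7 kcal/mol of the rule the gap is 1.0 kcal/mol. On the same geometries the more reliable ωB97M-V/def2-TZVP puts this step's gas-phase barrier 11.3 kcal/mol higher than B3LYP-D3(BJ)/def2-SVP does.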